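From `CO[B:9](OC)[CH2:8][CH:2]=[CH2:7].[CH2:3]=[O:6]>>CO[B:9](OC)[O:6][CH2:3][CH2:7][CH:2]=[CH2:8]`, the bonds to be made are C7-C3 and B9-O6, and the bond to be broken is C8-B9.

The step drawn here, read from left to right, is an allylboration of an aldehyde.

The left side holds two molecules. One, `[CH2:7]=[CH:2][CH2:8][B:9](OC)OC`, is the dimethyl ester of allylboronic acid: B9 carries two methoxy groups and the methylene carbon C8, C8 is bonded to C2, and C2 is joined by a double bond to the terminal methylene carbon C7. C2 bears one hydrogen, and C7 and C8 bear two each. The other, `[CH2:3]=[O:6]`, is formaldehyde, with a double bond between C3 and O6 and two hydrogens on C3. The right side holds one molecule, `[CH2:8]=[CH:2][CH2:7][CH2:3][O:6][B:9](OC)OC`, a borate ester in which B9 carries three oxygen atoms: those of the two methoxy groups and O6. O6 is bonded to C3, and C3 to C7, which gives a chain of four carbons, C3, C7, C2 and C8, with its double bond at the far end from oxygen. O6-C3 drops to a single bond. C7-C2 drops to a single bond. C2-C8 rises to a double bond, and C8 is now a terminal methylene carbon.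

Reaction energies are differences between the separate, relaxed molecules of the two sides; the energies are electronic, in the gas phase; the geometries come from B3LYP-D3(BJ)/def2-SVP and stay the same at both levels.

From B3LYP/def2-SVP to B3LYP-D3(BJ)/def2-SVP this step's reaction energy goes from -47.7 kcal/mol to -51.3 kcal/mol; that is a shift of -3.6 kcal/mol.

Over 98 counted steps of this class, shifts run from -7.0 kcal/mol to -4.7 kcal/mol in eight cases of ten, with a median of -5.9 kcal/mol; this step, one of those counted, lies over that span.

Given a further step of the class, take 5.9 kcal/mol off the value at B3LYP/def2-SVP, and the result estimates that step's reaction energy at B3LYP-D3(BJ)/def2-SVP, give or take 1.2 kcal/mol, as far as that span reaches from the median; the margin is on the shift between the two levels alone, not on how accurate either level is.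

Applied to this step, the rule turns -47.7 kcal/mol into -53.6 kcal/mol (less 5.9 kcal/mol); the calculation at B3LYP-D3(BJ)/def2-SVP has -51.3 kcal/mol; the two values lie 2.3 kcal/mol apart, outside the margin.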